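Let us begin with what the two paths share. You start from one molecule, `CO[CH2:5][C:8]1([N+:11](=[O:7])[O-:3])CCC[CH2:4]1`: a five-membered carbon ring in which C8 carries both a nitro group and a methoxymethyl arm. On either path C8-N11 breaks, O3 of the nitro group takes up a hydrogen, and `O=NO` leaves. In each drawing one bond forms and two bonds break.

Where, then, is the fork? It lies in the hydrogen that moves. Take the methylene hydrogen path, drawn here with its labels: `COC[C:8]1([N+:11](=[O:7])[O-:3])CCC[CH2:4]1>>COC[C:8]1=[CH:4]CCC1.[N:11](=[O:7])[OH:3]`. H4 sits on C4, a ring carbon bonded to C8. H4-C4 breaks, H4-O3 forms, and C4-C8 rises to a double bond. You are left with `COCC1=CCCC1`, whose double bond lies inside the ring. Now look at the methoxymethyl hydrogen path, called the "methyl hydrogen path" below only for short, as its hydrogen comes from the arm's methylene group and not from a methyl group: `CO[CH2:5][C:8]1([N+:11](=[O:7])[O-:3])CCCC1>>CO[CH:5]=[C:8]1CCCC1.[N:11](=[O:7])[OH:3]`. Here H5 sits on C5, the carbon of the arm between C8 and the ether oxygen. H5-C5 breaks, H5-O3 forms, and C5-C8 rises to a double bond. The product is `COC=C1CCCC1`, with its double bond outside the ring.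

Two questions are open for you. How high is the barrier on each path? And in what do the two transition states differ?

Follow each path up to its saddle point. Throughout, the bond orders are of Wiberg's kind, in the IAO basis, at B3LYP-D3(BJ)/def2-SVP. On the methylene hydrogen path the optimised structure has H4-O3 at 1.28 Å and H4-C4 at 1.36 Å and C8-N11 at 2.29 Å at the transition state of the methylene hydrogen path. How far have the bonds come there? The three forming and breaking bonds have made 63% of their change in bond order on average, and the calculation gives a synchronicity of 0.88 at the transition state of the methylene hydrogen path. Now take the other branch. The methyl hydrogen path comes to a saddle point with H5-O3 at 1.34 Å and H5-C5 at 1.30 Å and C8-N11 at 2.40 Å at the transition state of the methyl hydrogen path. At that structure, the three forming and breaking bonds have made 59% of their change in bond order on average, and you find a synchronicity of 0.81 at the transition state of the methyl hydrogen path.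

How high are the barriers? What follows is electronic energy at ωB97M-V/def2-TZVP on geometries from B3LYP-D3(BJ)/def2-SVP in the gas phase, with each barrier counted from the reactant at its lowest located minimum, wherever nothing else is named. In the calculation, going from the methylene hydrogen path to the methyl hydrogen path raises the barrier in electronic energy above the reactant at its lowest located minimum at ωB97M-V/def2-TZVP//B3LYP-D3(BJ)/def2-SVP in the gas phase by 3.3 kcal/mol, from 43.9 kcal/mol to 47.2 kcal/mol. The methylene hydrogen path is favoured over the methyl hydrogen path, of the paths computed. Beside this you can set the barriers from the geometry's own functional: the barrier in electronic energy above the reactant at its lowest located minimum at B3LYP-D3(BJ)/def2-SVP in the gas phase on the methylene hydrogen path, 40.9 kcal/mol, is lower than that on the methyl hydrogen path, 43.1 kcal/mol. And the two product sides? The reaction energy in electronic energy between the separate, relaxed molecules of the two sides at ωB97M-V/def2-TZVP//B3LYP-D3(BJ)/def2-SVP in the gas phase on the methylene hydrogen path, 21.6 kcal/mol, is higher than that on the methyl hydrogen path, 20.4 kcal/mol.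

What sets the two transition states apart? Start with synchronicity: the synchronicity at the transition state of the methylene hydrogen path, 0.88, is larger than that at the transition state of the methyl hydrogen path, 0.81. Next comes the mean progress of the bonds: the mean share of their change in bond order that the three forming and breaking bonds have made at the transition state of the methylene hydrogen path, 63%, and that at the transition state of the methyl hydrogen path, 59%, are about the same. Where on its path does each saddle point stand? The transition state of the methylene hydrogen path is late, and the transition state of the methyl hydrogen path is central.

Which bonds have moved the furthest? H4-C4 and H4-O3 are about equally far along at the transition state of the methylene hydrogen path, and at the transition state of the methylene hydrogen path, H4-C4 is less advanced than C8-N11. On the other branch, at the transition state of the methyl hydrogen path, H5-C5 and H5-O3 are about equally far along, and at the transition state of the methyl hydrogen path, H5-C5 is less advanced than C8-N11. Now put the breaking bond of the two structures side by side: C8-N11 at the transition state of the methyl hydrogen path, 2.40 Å, is longer than that bond at the transition state of the methylene hydrogen path, 2.29 Å.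

Does the C8-N11 distance at the transition state go along with the barrier?

In this pair the lower barrier in electronic energy above the reactant at its lowest located minimum at ωB97M-V/def2-TZVP//B3LYP-D3(BJ)/def2-SVP in the gas phase goes with the shorter C8-N11 distance at the transition state.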